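`CC(=O)[CH:7]=[N+:9]=[N-:4].N#C[C:2]#[C:1]C#N`

Begin with the ring of five reacting atoms at the saddle point: C7, N9, N4, C1 and C2. Where do those atoms come from? Here is the reaction as drawn: `CC(=O)[CH:7]=[N+:9]=[N-:4].N#C[C:2]#[C:1]C#N>>CC(=O)[C@H:7]1[N:9]=[N:4][C:1](C#N)=[C:2]1C#N`. On the left you have two molecules. The diazo compound `CC(=O)[CH:7]=[N+:9]=[N-:4]` carries an acetyl group on C7, and C7 also bears one hydrogen. C7 is doubly bonded to N9, and N9 is doubly bonded to the end nitrogen N4. N9 bears the formal plus charge and N4 the formal minus charge. The second molecule, `N#C[C:2]#[C:1]C#N`, has a triple bond between C2 and C1, and each of those two carbons bears a cyano group.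

Which atoms meet? Look at the two ends of the three-atom unit, C7 and N4. Each end needs a carbon of the triple bond. C7 pairs with C2 and N4 pairs with C1, so a ring closes. C7-C2 is a new bond and N4-C1 is a new bond: two bonds form, in the same step.

What happens to the bonds already there? C7-N9 drops to a single bond. C2-C1 drops to a double bond. N9-N4 is drawn double on both sides, and the product carries no formal charge.

What do you end up with? The product `CC(=O)[C@H:7]1[N:9]=[N:4][C:1](C#N)=[C:2]1C#N` has a five-membered ring of three carbons and two nitrogens. C7 now has four single bonds: to N9, to C2, to the acetyl carbon and to its hydrogen, and it is a stereocentre as drawn. Does any atom leave? None does: both nitrogens of the diazo unit remain, N9 bonded to C7 and N4 bonded to C1. The cyano groups remain on C1 and C2, and the acetyl group remains on C7. At the saddle point the acetyl carbonyl group is s-cis to the reacting C7-N9 double bond.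

How high is the barrier to this closure? Each number in a solvent rests on single points at the gas-phase geometries, in electronic energy at B3LYP-D3(BJ)/def2-SVP, and is set against the gas phase; the barrier is counted from the complex of the two partners; up to 0.5 kcal/mol counts as about the same. For this saddle point the calculation gives a barrier of 18.4 kcal/mol in the gas phase. Acetonitrile lowers the barrier by 3.3 kcal/mol in the conductor-like model and lowers it by 3.9 kcal/mol in SMD. Toluene lowers the barrier by 1.7 kcal/mol in the conductor-like model and lowers it by 1.5 kcal/mol in SMD. Of the two solvents in the conductor-like model, acetonitrile gives the lower barrier, by 1.6 kcal/mol. Charges are IAO charges. The labelled atoms are C7, N9 and N4 of the diazo unit and C2 and C1 of the triple bond: at them C7-C2 and N4-C1 are the new bonds, C7-N9 drops to a single bond, C2-C1 drops to a double bond, and N9-N4 is the ring's remaining bond. At the transition state the labelled atoms bear 0.19 e less charge, signs aside, than at the reactant end of the path. Take 100 steps computed alike whose labelled atoms bear over 0.10 e less charge, signs aside, at the transition state: acetonitrile in the conductor-like model lowers the barrier in 31 of them, leaves it about the same in 36 and raises it in 33; this step is among the 31 with the lower barrier; in SMD acetonitrile lowers this step's barrier.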